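As drawn, the step is `Cl/[C:4](=[CH:3]/[CH:9]=[CH:7]\[CH:11]=[CH2:6])[CH2:10]c1ccccc1>>Cl[C:4](/[CH:3]=[CH:9]\[CH:7]=[CH:11]/[CH3:6])=[CH:10]\c1ccccc1`. The carbons run C10, C4, C3, C9, C7, C11, C6 in one unbranched chain. A phenyl group sits on C10, a chlorine sits on its neighbour C4, and C6 is a methylene end. The H10-C10 bond breaks and the H10-C6 bond forms in the same step. Along the chain, C10-C4, C3-C9 and C7-C11 each rise to a double bond, while C4-C3, C9-C7 and C11-C6 each drop to a single bond. C6 ends as part of a methyl group, C10 keeps the phenyl group, and the chlorine stays on C4.

The step drawn here, read from left to right, is a [1,7]-sigmatropic hydrogen shift.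

How high is the barrier of this step, and what exactly does that figure stand for? Does the figure move when the kind of energy changes, and by how much when the same structures go to another level of theory? And where does the step lead?

Barriers are counted from the reactant at its lowest located minimum; unless something else is named they are given in electronic energy, in the gas phase, at ωB97M-V/def2-TZVP//B3LYP-D3(BJ)/def2-SVP. On that convention the calculation places the saddle point at a barrier in electronic energy above the reactant at its lowest located minimum at ωB97M-V/def2-TZVP//B3LYP-D3(BJ)/def2-SVP in the gas phase that comes to 28.2 kcal/mol.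

The first correction to the bare electronic energy is the zero-point energy, which brings a barrier in electronic energy with zero-point energy above the reactant at its lowest located minimum at ωB97M-V/def2-TZVP//B3LYP-D3(BJ)/def2-SVP in the gas phase that comes to 25.5 kcal/mol. Going from electronic energy to electronic energy with zero-point energy at B3LYP-D3(BJ)/def2-SVP in the gas phase lowers the barrier, counted from the reactant at its lowest located minimum, by 2.7 kcal/mol.

The enthalpy of activation is the difference in enthalpy between the saddle point and the reactant, with zero-point and thermal terms included in each. For this step the computed value is a barrier in enthalpy above the reactant at its lowest located minimum at ωB97M-V/def2-TZVP//B3LYP-D3(BJ)/def2-SVP in the gas phase that comes to 24.7 kcal/mol. Going from electronic energy to enthalpy at B3LYP-D3(BJ)/def2-SVP in the gas phase lowers the barrier, counted from the reactant at its lowest located minimum, by 3.6 kcal/mol.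

Free energy is the next kind, and it gives a barrier in free energy (harmonic, 1 atm) above the reactant at its lowest located minimum at ωB97M-V/def2-TZVP//B3LYP-D3(BJ)/def2-SVP in the gas phase that comes to 27.9 kcal/mol. Going from electronic energy to free energy (harmonic, 1 atm) at B3LYP-D3(BJ)/def2-SVP in the gas phase moves the barrier, counted from the reactant at its lowest located minimum, by 0.3 kcal/mol, which counts as about the same.

The treatment of the low modes comes after that, with a barrier in free energy (low modes after Grimme, 1 atm) above the reactant at its lowest located minimum at ωB97M-V/def2-TZVP//B3LYP-D3(BJ)/def2-SVP in the gas phase that comes to 26.9 kcal/mol. Going from electronic energy to free energy (low modes after Grimme, 1 atm) at B3LYP-D3(BJ)/def2-SVP in the gas phase lowers the barrier, counted from the reactant at its lowest located minimum, by 1.3 kcal/mol.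

The standard state is the last choice of this kind. The harmonic treatment then yields a barrier in free energy (harmonic, 1 M) above the reactant at its lowest located minimum at ωB97M-V/def2-TZVP//B3LYP-D3(BJ)/def2-SVP in the gas phase that comes to 27.9 kcal/mol. The low-mode treatment yields a barrier in free energy (low modes after Grimme, 1 M) above the reactant at its lowest located minimum at ωB97M-V/def2-TZVP//B3LYP-D3(BJ)/def2-SVP in the gas phase that comes to 26.9 kcal/mol.

The structures can also stay as they are while the functional and the basis set change. The barrier in electronic energy above the reactant at its lowest located minimum in the gas phase, always with the saddle point and the minima on both sides as optimised at B3LYP-D3(BJ)/def2-SVP, comes to 21.4 kcal/mol at B3LYP-D3(BJ)/def2-SVP, 25.3 kcal/mol at B3LYP/6-31G(d), 19.5 kcal/mol at PBE0-D3(BJ)/def2-SVP, 26.4 kcal/mol at ωB97X-D/def2-TZVP and 28.2 kcal/mol at ωB97M-V/def2-TZVP. Taken one at a time, going from B3LYP-D3(BJ)/def2-SVP to B3LYP/6-31G(d)//B3LYP-D3(BJ)/def2-SVP, in electronic energy in the gas phase, raises the barrier, counted from the reactant at its lowest located minimum, by 3.9 kcal/mol. Similarly, going from B3LYP-D3(BJ)/def2-SVP to PBE0-D3(BJ)/def2-SVP//B3LYP-D3(BJ)/def2-SVP, in electronic energy in the gas phase, lowers the barrier, counted from the reactant at its lowest located minimum, by 1.9 kcal/mol. Finally, going from B3LYP-D3(BJ)/def2-SVP to ωB97X-D/def2-TZVP//B3LYP-D3(BJ)/def2-SVP, in electronic energy in the gas phase, raises the barrier, counted from the reactant at its lowest located minimum, by 4.9 kcal/mol.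

The step has a reaction energy of -6.0 kcal/mol in electronic energy between the minima at the two ends of the path at B3LYP-D3(BJ)/def2-SVP in the gas phase. The path closes with a reaction energy of -3.2 kcal/mol in electronic energy between the minima at the two ends of the path at ωB97M-V/def2-TZVP//B3LYP-D3(BJ)/def2-SVP in the gas phase.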